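A: Here are the structures: `[CH:3]#[C:9]COC(=O)[C@@H]1CCC(=O)N1.[N-:5]=[N+:2]=[N:1]Cc1ccc(cc1)F>>c1(ccc(cc1)C[n:1]1[n:2][n:5][cH:3][c:9]1COC(=O)[C@H]1NC(=O)CC1)F`. The forecaster thought that this alkyne would lack strong activation.

B: As drawn, the step is a cycloaddition of an azide to a terminal alkyne that gives the 1,5-triazole. Which bonds form?

A: C3-N5 and C9-N1 are the two new bonds.

B: And what was to be made of the groups around them?

A: The forecaster reasoned that one methylene between the ester oxygen and the alkyne would leave only a mild inductive pull. It judged the lactam ring a spectator. It thought the fluorine too remote to matter.

B: What height of barrier came out of that reasoning?

A: The forecaster expected a barrier like that of a plain alkyl azide with a plain terminal alkyne. It reasoned that bending the azide and the alkyne would be the main cost, and that early bond formation would repay only part of it.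

B: How were the two forming bonds expected to compare?

A: The forecaster reasoned that the bond to N1 should normally run ahead of the bond to N5. It expected the benzyl group and the methylene on C9 to get in each other's way. It thought that this would stretch C9-N1 slightly. It still expected the bond to N1 to run ahead of the bond to N5.

B: Now the calculation, please.

A: Both energies and geometries were produced by OrbMol v2 (a neural network potential). The potential mimics ωB97M-V with def2-TZVPD. A small network trained on like steps at the potential's target DFT level corrected both geometries and energies. Energies are gas-phase electronic energy, measured from the complex of both partners.

B: How much energy separates the two sides of the reaction?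

A: The two sides differ by a -68.8 kcal/mol reaction energy, from start to end of the path.

B: And how high is the climb?

A: The calculation returns an activation barrier of 25.3 kcal/mol. The blind forecast of 24.0 kcal/mol for the barrier was 1.3 kcal/mol too low. Only one starting conformer and arrangement of the partners was followed.

B: What does the saddle point look like in its bonds?

A: GFN2-xTB gave charges and Wiberg bond orders. The alkyne carbons appear as C3-C9 with a bond order of 2.57 at the saddle. The azide chain has N1-N2 with a bond order of 1.48, next to N2-N5 with a bond order of 2.06. The new bonds stand at C3-N5 with a bond order of 0.30 and C9-N1 with a bond order of 0.25.

B: Which distances belong to those new bonds in the product?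

A: The optimised product has C3-N5 measuring 1.36 Å at the path's end, and the second new bond shows C9-N1 measuring 1.36 Å at the product end.

B: And the same two distances at the saddle point?

A: The computed structure there has C3-N5 of length 2.10 Å in the transition structure. The guess of 2.20 Å for C3-N5 was 0.10 Å too long.

B: The other one?

A: Here the structure has C9-N1 of length 2.17 Å in the transition state. The forecast of 2.12 Å for C9-N1 came out 0.05 Å too short. The guess that the bond to N1 would run ahead did not hold, as C3-N5 is the shorter new bond at this saddle.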